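Notes to self on the hydroxyl shift in `O/[CH:9]=[C:2](\O)[C:4](=[O:3])[OH:5]`, going to `O[CH:9]([OH:5])[C:2](O)=[C:4]=[O:3]`.

Start with what sits where. C4 is the acid carbon: it carries the carbonyl oxygen O3 and the hydroxyl oxygen O5, and it is bonded to C2. C2 bears a hydroxyl group of its own and is drawn with a double bond to C9. C9 is the terminal carbon, with one hydrogen and one hydroxyl group. In the product C9 holds two hydroxyl groups, one of them O5, and C4 sits in the middle of a cumulated unit between C2 and O3.

The bookkeeping reads off directly. C9-O5 forms. C4-O5 breaks. C2-C9 drops to a single bond. C4-C2 rises to a double bond. The reacting atoms C4, C2, C9 and O5 make a ring of four atoms at the transition state, with O5 bridging the two end carbons.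

What would one expect from the drawings alone? The forecaster reasoned that an oxygen bridging the two ends of a four-atom ring could not hold on firmly to both carbons at once. It therefore expected C4-O5 to give way ahead of the new bond to C9. The forecaster thought the remaining oxygens on C2 and C4 would steady the fragment left behind, and that C9 would accept the incoming oxygen only late. The forecaster judged the conjugated starting acid to be the more stable side, so it expected a transition state close to the product. Poor overlap in the small ring should, in the forecaster's view, make the climb costly. The forecaster saw no stable intermediate between breaking and forming, so it expected the path to run in one go.

Two conventions before any numbers. On energies: barriers are counted from the minimum at the reactant end of the path; unless something else is named they are given in electronic energy, in the gas phase, at B3LYP-D3(BJ)/def2-SVP. On bonds: by bond order is meant the Wiberg bond order in the IAO basis.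

Now walk the path and watch O5 between its two carbons. Near the reactant end of the bond-changing stretch, 2% into the stretch of the path in which the bonds change, the electronic energy at B3LYP-D3(BJ)/def2-SVP in the gas phase stands at 33.6 kcal/mol above the minimum at the reactant end of the path; C9-O5 is 2.30 Å long (bond order 0.04), C4-O5 is 1.39 Å long (0.99).

Next thing to look for is the top. The calculation gives a barrier of 65.4 kcal/mol in electronic energy above the minimum at the reactant end of the path at B3LYP-D3(BJ)/def2-SVP in the gas phase. A single-point check on the same geometry gives a barrier of 65.3 kcal/mol in electronic energy above the minimum at the reactant end of the path at ωB97M-V/def2-TZVP//B3LYP-D3(BJ)/def2-SVP in the gas phase. On the height: the blind forecast of 55.0 kcal/mol for the barrier in electronic energy above the minimum at the reactant end of the path at B3LYP-D3(BJ)/def2-SVP in the gas phase came out 10.4 kcal/mol too low.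

Where is that top along the stretch? By the calculation, the transition state lies at 49% of the stretch of the path in which the bonds change. On its position: the blind forecast that the transition state would be late does not hold: judged by how far the bond changes have come, the transition state is central.

Past the top, look again at the two distances from O5. The calculation says that 75% into the stretch of the path in which the bonds change, the electronic energy at B3LYP-D3(BJ)/def2-SVP in the gas phase stands at 52.6 kcal/mol above the minimum at the reactant end of the path; C9-O5 is 1.54 Å long (bond order 0.81), C4-O5 is 1.95 Å long (0.24).

How do the two oxygen bonds pace each other? By the calculation, C4-O5 reaches half of its change at 51% of the stretch of the path in which the bonds change, and C9-O5 reaches half of its change at 51% of that stretch. On the sequence: the blind forecast that C4-O5 would change before C9-O5 along the path stays open: the calculation does not settle it.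

Last item, the shape of the profile: the forecast that the path would run in one stage holds: the path has a single stage.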